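In `O=c1o[cH:5][c:4](C(F)(F)F)[cH:7][cH:2]1.C[C:6]#[C:9]C(F)(F)F>>C[C:6]1=[C:9](C(F)(F)F)[C@@H:2]2C(=O)O[C@H:5]1[C:4](C(F)(F)F)=[CH:7]2`, the bonds C2-C9 and C5-C6 have to be made. As drawn, from left to right, this step is a Diels-Alder reaction of a 2-pyrone with an alkyne. The pyrone is a six-membered ring of five carbon atoms and one oxygen atom. The ring oxygen is bonded to the carbonyl carbon on one side and to C5 on the other, and the carbonyl carbon is bonded to C2. The remaining ring atoms link C5 to C2 through C4 and C7. C5, C7 and C2 each carry one hydrogen, and C4 carries a trifluoromethyl group. The alkyne has two reacting carbons, C6 and C9, joined by a triple bond; C6 carries a methyl group and C9 a trifluoromethyl group. Written with alternating double and single bonds, the pyrone has double bonds at C4-C5 and C2-C7 and a single bond at C7-C4. C2, the ring carbon next to the carbonyl carbon, bonds to C9, the alkyne carbon with the trifluoromethyl group. C5, the ring carbon next to the oxygen, bonds to C6, the alkyne carbon with the methyl group. C4-C5 drops to a single bond, C2-C7 drops to a single bond, C7-C4 rises to a double bond, and C9-C6 drops from a triple to a double bond. The step breaks no bond outright. The product contains a new six-membered ring of carbon atoms, made up of C2, C9, C6, C5, C4 and C7, with double bonds at C9-C6 and C7-C4. The carbonyl carbon and the oxygen now form a two-atom bridge between C2 and C5, and each of these two carbons keeps its hydrogen. Both barriers count from the separated molecules, at B3LYP-D3(BJ)/def2-SVP, with geometries and harmonic frequencies of that level, as ideal gases at 298.15 K and 1 atm each; in this class two molecules meet at the saddle point. Added here are the changes in zero-point energy and thermal enthalpy and the entropy term, which is minus the temperature times the change in entropy. The barrier goes from 16.7 kcal/mol in electronic energy to 31.8 kcal/mol in free energy: by +15.1 kcal/mol. By itself the entropy term is +14.7 kcal/mol: two molecules that moved freely are one unit at the saddle point, and that motion is now vibration. Four in five of 157 counted reactions of the class show a correction from +12.4 kcal/mol to +14.8 kcal/mol, median +13.5 kcal/mol; here it lies over that range. What to try on a further reaction of the class: add 13.5 kcal/mol, allow a margin of 1.3 kcal/mol; at least four cases in five stayed inside that. Here: 16.7 kcal/mol plus 13.5 kcal/mol makes 30.2 kcal/mol, against 31.8 kcal/mol computed: 1.6 kcal/mol apart, outside the margin.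

How often such an estimate holds was counted on some computed cases of the class; for further cases it may hold less often.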